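`C[N@@+:8](c1cccc(Cl)c1)([CH2:2][C:1]#[CH:4])[O-:6]`

The nitrogen N8 carries a formal positive charge and four groups: a methyl group, a chlorophenyl ring, the oxygen O6 with its formal negative charge, and the methylene carbon C2. Next to C2 stands C1, and C1 is joined by a triple bond to the terminal carbon C4, which bears one hydrogen. The chlorine sits on the ring, meta to the carbon that holds N8.

What becomes of these atoms? From left to right, the drawing reads `C[N@@+:8](c1cccc(Cl)c1)([CH2:2][C:1]#[CH:4])[O-:6]>>C[N:8](c1cccc(Cl)c1)[O:6][CH:4]=[C:1]=[CH2:2]`.

As drawn, from left to right, this step is a [2,3] shift of propargylamine N-oxides to O-allenyl hydroxylamines.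

Which bonds change? Comparing the two sides, C4-O6 forms and C2-N8 breaks. O6 stays on N8, which keeps its methyl group and its ring, and both formal charges are gone on the right. C1-C2 gains double-bond character. C4-C1 is drawn triple on the left and double on the right, so the three carbons end as a chain of two double bonds, with C4 bonded to O6.

That settles what moves. One saddle point joins the two sides. How high does it stand, and from where is its height counted?

The height needs a convention: unless something else is named, an energy here is an electronic energy at ωB97M-V/def2-TZVP on geometries from B3LYP-D3(BJ)/def2-SVP in the gas phase and a barrier is counted from the reactant at its lowest located minimum. On that convention, the step has a barrier that comes to 22.4 kcal/mol in electronic energy above the reactant at its lowest located minimum at ωB97M-V/def2-TZVP//B3LYP-D3(BJ)/def2-SVP in the gas phase.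

Is the lowest minimum of the reactant the one possible starting point? The minimum at the reactant end of the path is a starting point of its own. From that second zero, the calculation finds a barrier that comes to 20.8 kcal/mol in electronic energy above the minimum at the reactant end of the path at ωB97M-V/def2-TZVP//B3LYP-D3(BJ)/def2-SVP in the gas phase.

What does the choice of level do, with the structures left alone? Five levels can be set beside one another: keeping the structures of the saddle point and of the minima on both sides as B3LYP-D3(BJ)/def2-SVP gave them, the barrier in electronic energy above the reactant at its lowest located minimum in the gas phase is 12.5 kcal/mol at B3LYP-D3(BJ)/def2-SVP, 14.0 kcal/mol at B3LYP-D3(BJ)/def2-TZVP, 23.5 kcal/mol at M06-2X/6-311+G(d,p), 17.1 kcal/mol at PBE0-D3(BJ)/def2-TZVP and 22.4 kcal/mol at ωB97M-V/def2-TZVP.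

How far does each of three of them stand from the level that supplied the geometries? For the first pair, going from B3LYP-D3(BJ)/def2-SVP to B3LYP-D3(BJ)/def2-TZVP//B3LYP-D3(BJ)/def2-SVP, in electronic energy in the gas phase, raises the barrier, counted from the reactant at its lowest located minimum, by 1.5 kcal/mol. For the second pair, going from B3LYP-D3(BJ)/def2-SVP to PBE0-D3(BJ)/def2-TZVP//B3LYP-D3(BJ)/def2-SVP, in electronic energy in the gas phase, raises the barrier, counted from the reactant at its lowest located minimum, by 4.6 kcal/mol. For the third pair, going from B3LYP-D3(BJ)/def2-SVP to M06-2X/6-311+G(d,p)//B3LYP-D3(BJ)/def2-SVP, in electronic energy in the gas phase, raises the barrier, counted from the reactant at its lowest located minimum, by 11.0 kcal/mol.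

Where does the step lead once the saddle point is passed?

The step shows a -20.5 kcal/mol reaction energy in electronic energy between the minima at the two ends of the path at ωB97M-V/def2-TZVP//B3LYP-D3(BJ)/def2-SVP in the gas phase.

It also shows a -28.2 kcal/mol reaction energy in electronic energy between the minima at the two ends of the path at B3LYP-D3(BJ)/def2-SVP in the gas phase.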